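Before any number, what do the structures themselves establish? The step as drawn is `CC[N+:6](=[CH2:7])[O-:1].N#CC[N:5]=[CH2:9]>>CC[N:6]1[CH2:7][CH2:9][N:5](CC#N)[O:1]1`. In the left-hand partner, N6 carries the positive formal charge and an ethyl group; it is also bonded to O1, which bears the negative formal charge, and to the methylene end C7. In the right-hand partner, the methylene end C9 is doubly bonded to N5, and N5 carries the cyanomethyl group. Two bonds must form, C7-C9 and O1-N5. C7-N6 and C9-N5 each drop to a single bond, and N6, C7, C9, N5 and O1 end up in one ring.

As drawn, from left to right, this step is a 1,3-dipolar cycloaddition of a nitrone to an imine. This way round is computed here as a rival to the other one; whether partners of these two kinds take it in an experiment is not said here.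

What has to be known now? How high does the saddle point stand, from which zero is that height measured, and does the number stay put when the method or the medium changes?

A height needs a convention. Barriers are counted from the separated molecules; unless something else is named they are given in electronic energy, in the gas phase, at ωB97M-V/def2-TZVP//B3LYP-D3(BJ)/def2-SVP. For the exo transition state, the calculation gives a barrier of 15.9 kcal/mol in electronic energy above the separated molecules at ωB97M-V/def2-TZVP//B3LYP-D3(BJ)/def2-SVP in the gas phase.

But are the separated molecules the only place to begin? The two partners also sit together in a complex at the reactant end of the path, and that minimum is a starting point of its own. Counted from there, the saddle point carries a barrier of 22.6 kcal/mol in electronic energy above the complex of the two partners at ωB97M-V/def2-TZVP//B3LYP-D3(BJ)/def2-SVP in the gas phase. How far apart do the two zeros lie for the method that produced the structures? Counted from the complex of the two partners the barrier in electronic energy at B3LYP-D3(BJ)/def2-SVP in the gas phase is 9.6 kcal/mol higher than counted from the separated molecules. One caution: in a basis of this size each partner borrows the other's basis functions once the two are close, which lowers the complex and the transition state by a few kcal/mol against the separated molecules (basis-set superposition).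

What about the method itself, with the structures held fixed? Keeping the structures of the saddle point and of the minima on both sides as B3LYP-D3(BJ)/def2-SVP gave them, the barrier in electronic energy above the separated molecules in the gas phase is 9.0 kcal/mol at B3LYP-D3(BJ)/def2-SVP, 17.1 kcal/mol at M06-2X/def2-TZVP, 6.8 kcal/mol at PBE0-D3(BJ)/def2-SVP, 14.6 kcal/mol at ωB97X-D/6-311+G(d,p) and 15.9 kcal/mol at ωB97M-V/def2-TZVP. What does each method do to the number from the geometry's own level? Going from B3LYP-D3(BJ)/def2-SVP to M06-2X/def2-TZVP//B3LYP-D3(BJ)/def2-SVP, in electronic energy in the gas phase, raises the barrier, counted from the separated molecules, by 8.1 kcal/mol. Next, going from B3LYP-D3(BJ)/def2-SVP to PBE0-D3(BJ)/def2-SVP//B3LYP-D3(BJ)/def2-SVP, in electronic energy in the gas phase, lowers the barrier, counted from the separated molecules, by 2.2 kcal/mol. And going from B3LYP-D3(BJ)/def2-SVP to ωB97X-D/6-311+G(d,p)//B3LYP-D3(BJ)/def2-SVP, in electronic energy in the gas phase, raises the barrier, counted from the separated molecules, by 5.6 kcal/mol.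

Does a continuum medium move the number? Going from the gas phase to a conductor-like polarizable continuum model of acetonitrile at B3LYP-D3(BJ)/def2-SVP, in electronic energy, raises the barrier, counted from the separated molecules, by 2.9 kcal/mol, and going from the gas phase to the SMD (solvation model based on density) continuum model of acetonitrile at B3LYP-D3(BJ)/def2-SVP, in electronic energy, raises the barrier, counted from the separated molecules, by 1.1 kcal/mol. For the other solvent, going from the gas phase to a conductor-like polarizable continuum model of toluene at B3LYP-D3(BJ)/def2-SVP, in electronic energy, raises the barrier, counted from the separated molecules, by 1.6 kcal/mol, and going from the gas phase to the SMD (solvation model based on density) continuum model of toluene at B3LYP-D3(BJ)/def2-SVP, in electronic energy, moves the barrier, counted from the separated molecules, by 0.5 kcal/mol, which counts as about the same.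

Where does the step lead? The step has an 8.7 kcal/mol reaction energy in electronic energy between the minima at the two ends of the path at B3LYP-D3(BJ)/def2-SVP in the gas phase. The step also has a 3.9 kcal/mol reaction energy in electronic energy between the minima at the two ends of the path at ωB97M-V/def2-TZVP//B3LYP-D3(BJ)/def2-SVP in the gas phase.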